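The bonds that have to be made and broken can be read from the drawn reaction, `[CH3:5][OH:6].FC(F)[C:2](c1cccc(C(F)(F)F)c1)=[O:3]>>[CH2:5]=[O:6].FC(F)[C@H:2](c1cccc(C(F)(F)F)c1)[OH:3]`. H5-C2 and H6-O3 have to be made; H5-C5 and O6-H6 have to be broken. As drawn, from left to right, this step is an uncatalysed transfer of two hydrogens from an alcohol to a carbonyl group.

The alcohol is methanol, `[CH3:5][OH:6]`. Its carbon C5 carries three hydrogens, H5 among them, and is bonded to O6, which carries H6. The two hydrogens on C5 that bear no label stay where they are. The carbonyl partner is a ketone, `[O:3]=[C:2](c1cccc(C(F)(F)F)c1)C(F)F`. Its carbonyl carbon C2 is double-bonded to O3 and holds two carbon groups. One is a difluoromethyl group, whose carbon bears two fluorines and one hydrogen. The other is a six-membered benzene ring, joined to C2 through one ring carbon. That ring has four ring hydrogens and a trifluoromethyl group in the meta position to C2. As drawn, the ketone has a hydrogen on neither C2 nor O3.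

On the alcohol side, H5 leaves C5, H6 leaves O6, and C5-O6 rises to a double bond. That gives formaldehyde, `[CH2:5]=[O:6]`, and C5 keeps its two unnamed hydrogens. On the ketone side, H5 ends on C2, H6 ends on O3, and C2-O3 drops to a single bond. The new molecule, `[OH:3][C@@H:2](c1cccc(C(F)(F)F)c1)C(F)F`, is a secondary alcohol. Its carbon C2 now bears the former H5, the hydroxyl oxygen O3, the difluoromethyl group and the ring, four different groups, and it is drawn as one stereoisomer.

Gas phase, electronic energies, barriers from the separated molecules; the geometries come from B3LYP-D3(BJ)/def2-SVP. +6.0 kcal/mol: by so much this step's barrier moves from B3LYP-D3(BJ)/def2-SVP, 21.4 kcal/mol, to B3LYP-D3(BJ)/def2-TZVP, 27.4 kcal/mol. For that change the class's median is +5.4 kcal/mol over 38 steps computed alike; eight of ten lie between +4.4 kcal/mol and +6.1 kcal/mol; this step lies inside that span. A next step of this class computed alike: its barrier at B3LYP-D3(BJ)/def2-SVP plus the class's median, give or take 1.0 kcal/mol, is what to expect at B3LYP-D3(BJ)/def2-TZVP: it held in eight of ten or more of these steps. Held against this step: the sum, 26.8 kcal/mol, lies 0.6 kcal/mol from the barrier at B3LYP-D3(BJ)/def2-TZVP, 27.4 kcal/mol: inside the allowance.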